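The forecaster had before it the two drawn structures, the four bonds that change, the level and the medium. It had no energy, no length and no bond order from any calculation.

What do the structures say? The reactant is `C[O:1][CH2:6][C:3](C)(N)[CH2:2]O` and the product is `C[O:1][C:3](C)(N)[CH2:6][CH2:2]O`. In the reactant the methoxy oxygen O1 is bonded to the methylene carbon C6, and C6 is bonded to C3. C3 also bears a methyl group, an amino group and the hydroxymethyl carbon C2. In the product O1 is bonded to C3, and C2 is bonded to C6. Two bonds break, C6-O1 and C3-C2. Two bonds form, C3-O1 and C6-C2. The bond between C3 and C6 is drawn on both sides, and the two groups trade places across it. The four reacting atoms O1, C6, C3 and C2 form a ring of four atoms at the transition state.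

How high would the barrier be? The forecaster reasoned that a neutral, saturated molecule would pay dearly for such an exchange. It argued that two sigma bonds would have to give way while the new ones form through a four-centre arrangement of poor overlap. It reasoned that no pi system and no charge would be there to spread the developing electron deficiency. The forecaster thought that the amino group, the methyl group and the ether oxygen could steady some positive character at C3. It expected this help to bring the cost down only somewhat relative to a bare hydrocarbon.

Where would the transition state lie? The forecaster argued that both sides carry an ether and a primary alcohol, so that the reaction should be close to thermoneutral. It therefore expected a transition state roughly midway. The breaking and the forming carbon-carbon bond were expected to be alike in length.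

Now the calculation, beginning with geometry. The bond that C2 gives up starts as C3-C2 measuring 1.54 Å at the reactant end of the path. In the optimised saddle point the same bond appears as C3-C2 measuring 2.25 Å at the transition state. On this distance, the forecast of 2.10 Å for C3-C2 is 0.15 Å shorter than the calculated value and counts as a hit.

The bond that C2 makes comes next. The saddle point has C6-C2 measuring 2.06 Å, and the path ends with C6-C2 measuring 1.53 Å at the product end of the path. The blind forecast of 2.10 Å for C6-C2 at the transition state is 0.04 Å longer than the calculated value and counts as a hit.

What of the oxygen? The two bonds to O1 are found as C6-O1 measuring 2.06 Å and C3-O1 measuring 2.35 Å.

How far has each bond come? A convention is needed here: the bond orders are of Wiberg's kind, in the IAO basis and the charges are IAO charges, at B3LYP-D3(BJ)/def2-SVP. For the two breaking bonds, C3-C2 stands at 74% of its change in bond order at the transition state, and C6-O1 stands at 74% of its change in bond order. For the two forming bonds, C6-C2 stands at 40% of its change in bond order, and C3-O1 stands at 12% of its change in bond order. Over the whole set, the four forming and breaking bonds have made 50% of their change in bond order on average. As to the place of the saddle point on the path, the blind forecast that the transition state would be central holds: the transition state is central.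

What moves in the imaginary mode? The saddle point has a single imaginary frequency of 796i cm-1. Within that mode, C6-C2 makes up 44% of the stretching of the four forming and breaking bonds in the imaginary mode, and C6-O1 makes up 39% of the stretching of the four forming and breaking bonds in the imaginary mode.

The energies remain. For these, the level is ωB97M-V/def2-TZVP//B3LYP-D3(BJ)/def2-SVP in the gas phase and the energies are given in electronic energy, unless something else is named; a barrier is counted from the minimum at the reactant end of the path. The two ends of the path are separated by a reaction energy in electronic energy between the minima at the two ends of the path at ωB97M-V/def2-TZVP//B3LYP-D3(BJ)/def2-SVP in the gas phase that comes to -4.0 kcal/mol. At this level the reaction is more downhill than the forecaster's guess of close to thermoneutral. The climb to the four-membered saddle point is a barrier in electronic energy above the minimum at the reactant end of the path at ωB97M-V/def2-TZVP//B3LYP-D3(BJ)/def2-SVP in the gas phase that comes to 92.1 kcal/mol. Against this number, the blind forecast of 75.0 kcal/mol for the barrier in electronic energy above the minimum at the reactant end of the path at ωB97M-V/def2-TZVP//B3LYP-D3(BJ)/def2-SVP in the gas phase lies 17.1 kcal/mol under the calculated value.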